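`C[CH:7](C)[C:1](O)(O)[CH:4]=O`

Two hydroxyl groups sit on C1 in the step `C[CH:7](C)[C:1](O)(O)[CH:4]=O>>C[C:7](C)=[C:1](O)O.O=[CH2:4]`, with an aldehyde group on one side of it, C4 being the aldehyde carbon, and on the other side C7, which bears two methyl groups and the hydrogen H7. What changes in this step is this: a carbon-hydrogen bond forms, a carbon-carbon bond breaks, a carbon-hydrogen bond breaks and a carbon-carbon single bond becomes a double bond; the class of this step holds steps that start from one molecule, taken from two public data sets and computed anew, that share one pattern of such changes with it. The sorting looks at the changing bonds and at which of them share an atom, at nothing beyond in the molecule; the members hold up to 10 non-hydrogen atoms.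

The reactant holds no ring: its carbon skeleton runs from C4 through C1 to C7, where it branches into the two methyl groups. C1 carries no hydrogen, and H7 is the only hydrogen on C7. Of the three carbons, C4 is doubly bonded to an oxygen, C1 carries two oxygens and C7 carries none. H7 moves from C7 to C4: C4-H7 forms and C7-H7 breaks. In the same step C1-C4 breaks, and C1-C7 rises to a double bond. At the saddle point the reacting atoms C1, C7, H7 and C4 form a ring of four atoms. Two molecules result: `C[C:7](C)=[C:1](O)O`, an alkene whose double-bonded C1 and C7 bear the two hydroxyl groups and the two methyl groups respectively, and `[CH2:4]=O`, formaldehyde, whose C4 now bears the former H7.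

On geometries from B3LYP-D3(BJ)/def2-SVP throughout: electronic energies in the gas phase, with barriers from the minimum at the reactant end of the path. -0.2 kcal/mol: by so much this step's barrier moves from M06-2X/def2-TZVP, 64.8 kcal/mol, to ωB97M-V/def2-TZVP, 64.6 kcal/mol. Over 309 steps of the class, computed alike, that change has a median of +0.2 kcal/mol; its middle eight tenths run from -1.6 kcal/mol to +1.3 kcal/mol: this step lies inside that span. In the median the class hardly moves, by +0.2 kcal/mol: what matters is the allowance; the barrier at ωB97M-V/def2-TZVP of a next step computed alike is estimated by its barrier at M06-2X/def2-TZVP with the class's median added, give or take 1.8 kcal/mol: it held in eight of ten or more of these steps. Left as it stands, this step's 64.8 kcal/mol at M06-2X/def2-TZVP lies 0.2 kcal/mol from its barrier at ωB97M-V/def2-TZVP; once the median is added the distance is 0.4 kcal/mol (the sum: 65.0 kcal/mol): within the allowance; for this one step adding the median widens the miss. This step belongs to the 309 steps counted.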